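How close can someone come to this step with nothing in hand but the structures?

Let us begin with what the forecaster could see and what it could not. It had the structures, the bonds that change, the level, the medium and the question; it had no number of the calculation. Here is the step as it was drawn: `CC(=O)[N-:5]/[N+:7](C)=[N:3]/C.C[C:9]#[C:2]C(F)F>>CC(=O)[N:5]1[N:7](C)[N:3](C)[C:2](C(F)F)=[C:9]1C`. The step drawn here, read from left to right, is a 1,3-dipolar cycloaddition of an azimine to an alkyne. Partner A is `C/[N:3]=[N+:7](\C)[N-:5]C(C)=O`, which bears N3, N5 and N7, and partner B is `C[C:9]#[C:2]C(F)F`, which bears C2 and C9.

Read the structures slowly with me. In partner A the three nitrogens form a chain with N7 in the middle, and N7 carries a methyl group. N3 at one end carries a methyl group, and N5 at the other end carries the acetyl group. In partner B the triple bond joins C2, which carries the difluoromethyl group, to C9, which carries a methyl group. Two bonds form, N3-C2 and N5-C9, and they close a ring of five atoms.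

Now follow the reasoning from there. The forecaster reasoned, probably mistakenly, that the difluoromethyl group would make C2 the more electrophilic carbon; such a group usually makes the far carbon, here C9, the more electrophilic one. It reasoned that the acetyl group would blunt the nucleophilicity of N5. It thought that N3 would be the better donor. The forecaster concluded that N3 should reach toward C2 and that this bond should be the more advanced of the two. For N5-C9 it expected a longer distance at the transition state. The forecaster argued that the triple bond would have to bend at some cost. It expected the energetic azimine to keep that cost within bounds. The forecaster pictured a transition state that would sit central on the path.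

Now we can lay the calculation beside those thoughts, one item at a time. A first look goes to the frontier orbitals of the two partners. The gap from the HOMO of partner A to the LUMO of partner B at B3LYP-D3(BJ)/def2-SVP, 6.6 eV, is larger than the gap from the HOMO of partner B to the LUMO of partner A at B3LYP-D3(BJ)/def2-SVP, 6.1 eV.

Then comes the energy of the step. Barriers are counted from the complex of the two partners; unless something else is named they are given in electronic energy, in the gas phase, at ωB97M-V/def2-TZVP//B3LYP-D3(BJ)/def2-SVP. With the saddle point and the minima on both sides kept as optimised at B3LYP-D3(BJ)/def2-SVP, the barrier in electronic energy above the complex of the two partners in the gas phase comes to 15.8 kcal/mol at B3LYP-D3(BJ)/def2-SVP, 18.4 kcal/mol at B3LYP/6-31G(d), 14.2 kcal/mol at PBE0-D3(BJ)/def2-SVP, 18.0 kcal/mol at ωB97X-D/def2-SVP and 17.4 kcal/mol at ωB97M-V/def2-TZVP. The blind forecast of 18.0 kcal/mol for the barrier in electronic energy above the complex of the two partners at ωB97M-V/def2-TZVP//B3LYP-D3(BJ)/def2-SVP in the gas phase lies 0.6 kcal/mol over the calculated value and counts as a hit. The step as a whole carries a reaction energy of -50.1 kcal/mol in electronic energy between the minima at the two ends of the path at ωB97M-V/def2-TZVP//B3LYP-D3(BJ)/def2-SVP in the gas phase.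

Let us turn from energy to geometry, and take the new bonds one at a time. The optimised saddle point has an N3-C2 distance of 2.18 Å at the transition state. The forecast of 2.15 Å for N3-C2 is 0.03 Å shorter than the calculated value and counts as a hit. Now look at the bond on the acetyl side of the ring, where the calculation places an N5-C9 distance of 2.19 Å. The forecast of 2.35 Å for N5-C9 is 0.16 Å longer than the calculated value. For scale, the closed ring carries an N3-C2 distance of 1.42 Å at the product end of the path and an N5-C9 distance of 1.44 Å.

Distances alone leave one thing open, the look of the saddle point, and for that we need a second measure. The charges are IAO charges and the bond orders are of Wiberg's kind, in the IAO basis, at B3LYP-D3(BJ)/def2-SVP. Back at the saddle point, the new bonds stand with N3-C2 with a bond order of 0.32 at the transition state and N5-C9 with a bond order of 0.29. The bonds that the partners bring along show N3-N7 with a bond order of 1.34, C2-C9 with a bond order of 2.40 and N7-N5 with a bond order of 1.25. N3-C2 has covered 30% of the way to its product bond order, and N5-C9 has covered 29% of the way to its product bond order. On average the two forming bonds stand at 29% of their change in bond order. The step has a synchronicity of 0.98 at the transition state, and along the path the bonds change in one stage. The blind forecast that the transition state would be central does not hold: the saddle point is early.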